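The bonds to make and break, by atom label, stand in `[H]/N=[C:8](\[C:3](N)=[CH:2]/C)[CH2:4][NH2:6]>>[NH:6]=[CH2:4].C[CH2:2][C:3](N)=[C:8]=N`: C2-H6 has to form, and N6-H6 and C4-C8 have to break. A carbon-hydrogen bond forms, a carbon-carbon bond breaks, a hydrogen-nitrogen bond breaks, a carbon-carbon single bond becomes a double bond, a carbon-nitrogen single bond becomes a double bond and a carbon-carbon double bond becomes a single bond: this pattern the step shares with the other members of its class, steps that start from one molecule, all from two public data sets, all recomputed alike. Membership goes by the changing bonds and by which of them share an atom, not by what else the molecule bears; the largest member has 10 non-hydrogen atoms.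

The reactant `[H]/N=[C:8]([CH2:4][NH2:6])\[C:3](N)=[CH:2]/C` is one open-chain molecule with three nitrogens. C8 is the carbon of an imine group, its nitrogen carrying one hydrogen, and it is bonded to C3 on one side and to C4 on the other. C4 is a methylene carbon with N6 on it, and N6 is an amino nitrogen bearing H6 and one further hydrogen. C3 carries an amino group and is double-bonded to C2, and C2 carries one hydrogen and a methyl group. Of the remaining bonds on the list, C4-N6 rises to a double bond, C8-C3 rises to a double bond and C3-C2 drops to a single bond. At the saddle point the reacting atoms C2, C3, C8, C4, N6 and H6 form a ring of six atoms. One product, `[CH2:4]=[NH:6]`, is methanimine, with C4 as its methylene end. In the other, `C[CH2:2][C:3](N)=[C:8]=N`, C8 is double-bonded on both sides, to C3 and to its nitrogen, and C2 is a methylene carbon bearing the former H6 and the methyl group.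

Counted from the minimum at the reactant end of the path: electronic energies, gas phase, geometries from B3LYP-D3(BJ)/def2-SVP throughout. 55.3 kcal/mol at B3LYP/def2-SVP, 55.0 kcal/mol at B3LYP-D3(BJ)/def2-SVP: this step's barrier moves by -0.3 kcal/mol between the two. For that change the class's median is -0.8 kcal/mol over 62 steps computed alike; eight of ten lie between -1.5 kcal/mol and -0.2 kcal/mol; this step lies inside that span. Take the barrier at B3LYP/def2-SVP of a next step computed alike and add the median of its class; the barrier at B3LYP-D3(BJ)/def2-SVP should lie within 0.7 kcal/mol of that: eight of ten or more of the counted steps lay inside. With nothing added this step's barrier at B3LYP/def2-SVP lies 0.3 kcal/mol from the one at B3LYP-D3(BJ)/def2-SVP; the class's median brings it to 54.5 kcal/mol, which is 0.5 kcal/mol off: within the allowance; on this step the median added makes the miss larger, not smaller. This step is one of the 62 steps counted.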